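`N#CC[C:9]#[N+:1][S-:3].FC(F)(F)Oc1cccc([CH:4]=[O:2])c1`

How does the barrier of this ring closure change when the group on C9 is swapped, and what changes along with it?

Begin with the drawn reaction of the cyanomethyl member, `N#CC[C:9]#[N+:1][S-:3].FC(F)(F)Oc1cccc([CH:4]=[O:2])c1>>N#CC[C:9]1=[N:1][S:3][C@@H:4](c2cccc(OC(F)(F)F)c2)[O:2]1`. Two bonds have to be made there, C9-O2 and S3-C4. Nothing is drawn as breaking outright, yet two bonds lose order: C9-N1 is a triple bond in the partner and a double bond in the product, and O2-C4 drops to a single bond. The chain of C9, N1 and S3 ends up joined to both atoms of the carbonyl group of the aldehyde, C4 and O2. The drawn product carries a five-membered ring, and the other members close the same ring, as in `FC(F)(F)Oc1cccc([C@H]2OC(C(F)(F)F)=NS2)c1` and `CC1=NS[C@H](c2cccc(OC(F)(F)F)c2)O1`.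

All four members also share the aldehyde, `[O:2]=[CH:4]c1cccc(OC(F)(F)F)c1`, whose benzene ring carries a trifluoromethoxy group meta to the ring carbon that bears C4. What differs is the other partner. Beside the cyanomethyl partner `N#CC[C:9]#[N+:1][S-:3]` stand the trifluoromethyl partner `FC(F)(F)[C:9]#[N+:1][S-:3]`, the difluoromethyl partner `FC(F)[C:9]#[N+:1][S-:3]` and the methyl partner `C[C:9]#[N+:1][S-:3]`. In each of them N1 carries the formal plus charge and S3 the formal minus charge. The varied group sits directly on C9, one of the atoms that takes a new bond, at the far end of the chain from S3.

As drawn, the members fall into two pairs. In the trifluoromethyl and difluoromethyl members, the carbon attached to C9 bears fluorine atoms, three in one and two in the other. In the methyl and cyanomethyl members, that carbon bears no fluorine: it has three hydrogens in one, and two hydrogens and a cyano group in the other.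

Three things are open now. How high is each barrier? Which other quantity changes from member to member? How do the two new bonds share the work at the transition state?

One convention comes in here: the level is ωB97M-V/def2-TZVP//B3LYP-D3(BJ)/def2-SVP in the gas phase and the energies are given in electronic energy, unless something else is named; a barrier is counted from the complex of the two partners. So how high is the climb from that complex in each member? In rising order of the barrier in electronic energy above the complex of the two partners at ωB97M-V/def2-TZVP//B3LYP-D3(BJ)/def2-SVP in the gas phase: the trifluoromethyl member, 10.8 kcal/mol; the cyanomethyl member, 11.9 kcal/mol, and the difluoromethyl member, 12.2 kcal/mol, and the methyl member, 12.3 kcal/mol, about the same. Across the four members the calculation has a range of 1.5 kcal/mol between the lowest and the highest value of the barrier in electronic energy above the complex of the two partners at ωB97M-V/def2-TZVP//B3LYP-D3(BJ)/def2-SVP in the gas phase in the series.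

Now take the energy of the whole reaction. What does each member release between the two ends of its path? In rising order of the reaction energy in electronic energy between the minima at the two ends of the path at ωB97M-V/def2-TZVP//B3LYP-D3(BJ)/def2-SVP in the gas phase: the trifluoromethyl member, -36.9 kcal/mol; the difluoromethyl member, -32.9 kcal/mol, and the cyanomethyl member, -32.3 kcal/mol, about the same; the methyl member, -28.3 kcal/mol.

Next come the reacting atoms themselves, one at a time, and for that we need a second convention. By bond order is meant the Wiberg bond order in the IAO basis, by charge the IAO charge, at B3LYP-D3(BJ)/def2-SVP. What charge does C9, the atom that carries the varied group, hold at the transition state? In rising order of the charge on C9 at the transition state: the trifluoromethyl member, 0.15 e; the difluoromethyl member, 0.18 e; the cyanomethyl member, 0.23 e, and the methyl member, 0.25 e, about the same.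

Its new neighbour O2 has four values of its own. The calculation has O2 with a charge of -0.39 e at the transition state of the trifluoromethyl member and O2 with a charge of -0.41 e at the transition state of the difluoromethyl member. Beside them stand O2 with a charge of -0.42 e at the transition state of the cyanomethyl member and O2 with a charge of -0.43 e at the transition state of the methyl member.

Then look at the aldehyde carbon, which takes up S3. Here the calculation has C4 with a charge of 0.19 e at the transition state of the trifluoromethyl member and C4 with a charge of 0.18 e at the transition state of the difluoromethyl member. The other pair has C4 with a charge of 0.17 e at the transition state of the cyanomethyl member and C4 with a charge of 0.16 e at the transition state of the methyl member.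

Charges are one quantity; geometry is another. How far apart do C9 and O2 stand at the saddle point? The optimised structures have a C9-O2 distance of 1.90 Å at the transition state of the trifluoromethyl member and a C9-O2 distance of 1.90 Å at the transition state of the difluoromethyl member. Next to these come a C9-O2 distance of 1.92 Å at the transition state of the cyanomethyl member and a C9-O2 distance of 1.92 Å at the transition state of the methyl member.

How far have the new bonds come by that point, counted in bond order? On average the two forming bonds stand at 31% of their change in bond order at the transition state of the trifluoromethyl member, and on average the two forming bonds stand at 34% of their change in bond order at the transition state of the difluoromethyl member. For the other pair, on average the two forming bonds stand at 34% of their change in bond order at the transition state of the cyanomethyl member, and on average the two forming bonds stand at 36% of their change in bond order at the transition state of the methyl member. As for the place of the saddle point on the path, the transition state is early in all four members.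

That leaves the last open question: how evenly do the two new bonds change? The calculation has a synchronicity of 0.96 at the transition state of the trifluoromethyl member and a synchronicity of 0.99 at the transition state of the difluoromethyl member. The other pair comes out with a synchronicity of 0.95 at the transition state of the cyanomethyl member and a synchronicity of 0.92 at the transition state of the methyl member. Two members can be stated bond by bond: S3-C4 and C9-O2 are about equally far along at the transition state of the difluoromethyl member, and C9-O2 and S3-C4 are about equally far along at the transition state of the trifluoromethyl member.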